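The forecaster saw the structures, the bonds that change, the level of theory and the medium; it saw no energy, no length and no bond order from the calculation. The reaction as drawn is `CC(=O)N(C)c1ccc([CH2:7][c:8]2[n:5][o:2][c:3](=O)[o:6]2)cc1>>CC(=O)N(C)c1ccc([CH2:7][N:5]=[C:8]=[O:6])cc1.O=[C:3]=[O:2]`. The step drawn here, read from left to right, is a loss of carbon dioxide from a dioxazolone to an isocyanate (the Lossen type).

The reactant holds a five-membered ring built from C8, N5, O2, C3 and O6. C8 carries the methylene carbon C7, and C3 carries an exocyclic carbonyl oxygen. C7 links the ring to a benzene ring, whose para position bears a nitrogen with one methyl and one acetyl group. That para substituent takes no part in the bonds that change. On the product side C7 sits on N5, and N5, C8 and O6 form the isocyanate chain. C3 leaves with O2 and its carbonyl oxygen as carbon dioxide. One bond forms and three break: C7-N5 forms, while C7-C8, N5-O2 and C3-O6 break. C8-O6 and O2-C3 each rise to a double bond.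

The forecaster expected the weak N5-O2 bond to stretch first. It reasoned that the benzylic carbon C7 would be a good migrating group and would begin to move as that bond lengthened. The forecaster pictured C7 at the saddle point as a bridge between C8 and N5, still distant from N5. The forecaster judged C3-O6 to be a normal ester-type bond that would relax toward carbon dioxide only once the ring was opening. That bond should therefore be only moderately stretched at the saddle point, close to an ordinary single bond. The forecaster argued that the breaking of N5-O2 and the migration would both have to be well under way before the formation of the cumulated products paid back the cost, and that this cost would set the height of the barrier. The forecaster concluded that the transition state would be central, with most bonds only partly changed and a strongly exothermic step behind it.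

The calculation locates a saddle point with a single imaginary frequency of 416i cm-1. For the energies, barriers are counted from the reactant at its lowest located minimum; unless something else is named they are given in electronic energy, in the gas phase, at ωB97M-V/def2-TZVP//B3LYP-D3(BJ)/def2-SVP. The overall step has a reaction energy in electronic energy between the separate, relaxed molecules of the two sides at ωB97M-V/def2-TZVP//B3LYP-D3(BJ)/def2-SVP in the gas phase that comes to -35.4 kcal/mol. The climb to the saddle point is a barrier of 41.8 kcal/mol in electronic energy above the reactant at its lowest located minimum at ωB97M-V/def2-TZVP//B3LYP-D3(BJ)/def2-SVP in the gas phase. The blind forecast of 36.0 kcal/mol for the barrier in electronic energy above the reactant at its lowest located minimum at ωB97M-V/def2-TZVP//B3LYP-D3(BJ)/def2-SVP in the gas phase lies 5.8 kcal/mol under the calculated value.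

The geometry comes next, beginning from the ring of the reactant. The optimised structure has C7-C8 at 1.49 Å at the reactant end of the path, N5-O2 at 1.41 Å and C3-O6 at 1.39 Å. The migrating carbon stands with C7-N5 at 2.24 Å at the transition state. The forecast of 2.25 Å for C7-N5 is 0.01 Å longer than the calculated value and counts as a hit. The new bond finishes with C7-N5 at 1.44 Å at the product end of the path. The ring bond that releases carbon dioxide appears with C3-O6 at 2.16 Å at the transition state. The forecast of 1.55 Å for C3-O6 is 0.61 Å shorter than the calculated value. The remaining two bonds stand with N5-O2 at 1.92 Å and C7-C8 at 1.58 Å. N5-O2 makes up 46% of the stretching of the four forming and breaking bonds in the imaginary mode, and C3-O6 makes up 40% of the stretching of the four forming and breaking bonds in the imaginary mode. The new bond and the carbon-carbon bond complete the motion: C7-N5 makes up 11% of the stretching of the four forming and breaking bonds in the imaginary mode, and C7-C8 makes up 4% of the stretching of the four forming and breaking bonds in the imaginary mode.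

By bond order is meant the Wiberg bond order in the IAO basis, by charge the IAO charge, at B3LYP-D3(BJ)/def2-SVP. Along the path the bonds change in one stage. On the sequence, along the path C7-N5 lags behind N5-O2, and along the path C3-O6 changes before C7-C8. The ring oxygen O6 carries -0.30 e on O6 at the reactant end of the path and then -0.48 e on O6 at the transition state. The ring oxygen O2 carries -0.21 e on O2 at the reactant end of the path and then -0.30 e on O2 at the transition state. Among the breaking bonds, the bond order of N5-O2 at the transition state, 0.36, is smaller than that of C7-C8, 0.80, and the bond order of N5-O2 at the transition state, 0.36, is larger than that of C3-O6, 0.18. The new bond has a C7-N5 bond order of 0.12 at the transition state. Two further bonds stand with a C8-O6 bond order of 1.51 and an O2-C3 bond order of 1.68. C7-N5 has made 11% of its change in bond order, and C7-C8 has made 21% of its change in bond order. N5-O2 has made 64% of its change in bond order, and C3-O6 has made 81% of its change in bond order. The forecast that N5-O2 would lead does not hold: C3-O6 is further along at the transition state. The four forming and breaking bonds have made 44% of their change in bond order on average. The blind forecast that the transition state would be central holds: the transition state is central.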